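`N#CC[C:5]1=[C:9](F)[C:6](=[O:10])[C:4](=[O:7])[O:3]1>>N#CC[C:5]([C:9](F)=[C:6]=[O:10])=[O:3].[C-:4]#[O+:7]`

`Fc1ccc([C:5]2=[C:9](F)[C:6](=[O:10])[C:4](=[O:7])[O:3]2)cc1>>[O+:7]#[C-:4].Fc1ccc([C:5](=[O:3])[C:9](F)=[C:6]=[O:10])cc1`

As drawn, from left to right, either reaction is a loss of carbon monoxide from a furan-2,3-dione to an alpha-oxoketene.

Same in both: the reactant is a five-membered ring of one oxygen and four carbons. Going round it, the atoms are O3, C4, C6, C9 and C5, and C5 closes back onto O3. C4 and C6 are two neighbouring carbonyl carbons, with O7 on C4 and O10 on C6. C9 carries a fluorine, and C9-C5 is the ring's carbon-carbon double bond. Two bonds break, O3-C4 and C4-C6. No bond forms. C4 and O7 leave the ring as carbon monoxide, with C4-O7 rising to a triple bond, and what remains opens into a chain. O3-C5 rises to a double bond, so C5 becomes a ketone carbon with O3 as its oxygen. C9-C5 drops to a single bond. C6-C9 rises to a double bond, which gives the ketene unit of C9, C6 and O10, with the fluorine still on C9.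

The one change is the group on C5. In the cyanomethyl member it is a methylene carbon bearing a cyano group. In the 4-fluorophenyl member it is a benzene ring bound through one carbon, with a fluorine on the opposite ring carbon. C5 itself is in neither bond that breaks; it is bonded directly to O3, which is in O3-C4. The products in each case are carbon monoxide and the open-chain alpha-oxoketene, which keeps the group on C5.

Either member's barrier starts from the reactant at its lowest located minimum; which barrier is the lower is said only for gaps over 1.0 kcal/mol; the energies at both levels rest on the geometries optimised at B3LYP-D3(BJ)/def2-SVP; the barriers are given in electronic energy, in the gas phase. At B3LYP-D3(BJ)/def2-SVP, the cyanomethyl member has a barrier of 28.3 kcal/mol and the 4-fluorophenyl member one of 35.9 kcal/mol; between the two lies a gap of 7.6 kcal/mol, the cyanomethyl member being the lower. The barriers at ωB97M-V/def2-TZVP are 28.2 kcal/mol for the cyanomethyl member and 33.2 kcal/mol for the 4-fluorophenyl member; between the two lies a gap of 5.0 kcal/mol, the cyanomethyl member being the lower. Between B3LYP-D3(BJ)/def2-SVP and ωB97M-V/def2-TZVP the two barriers move by -0.1 kcal/mol (the cyanomethyl member) and -2.7 kcal/mol (the 4-fluorophenyl member); with its sign, as the 4-fluorophenyl member's barrier less the cyanomethyl member's, the gap reads +7.6 kcal/mol and then +5.0 kcal/mol: a move of 2.6 kcal/mol. Taking the counted pairs of the class together, 391 pairs of 284 reactions, the sizes of the moves have these medians: 0.7 kcal/mol for a barrier, 0.5 kcal/mol for a gap; for eight of ten gaps the move is 1.9 kcal/mol or less; the order that is called at B3LYP-D3(BJ)/def2-SVP, in 226 pairs, stands at ωB97M-V/def2-TZVP in 198, is turned round in 2 and is too close to call in 26; this pair is one of those counted. With a further pair of the class in view, what the gap is at B3LYP-D3(BJ)/def2-SVP serves as the estimate at ωB97M-V/def2-TZVP, and eight of ten stay within 1.9 kcal/mol of that; a barrier by itself moves by 0.7 kcal/mol in the median, more than a gap (0.5 kcal/mol) but less than twice as far; these numbers leave aside how near either level comes to the truth. Here the gap moves by 2.6 kcal/mol, which is beyond the allowance of 1.9 kcal/mol; the pair's order holds: the cyanomethyl member has the lower barrier at B3LYP-D3(BJ)/def2-SVP and at ωB97M-V/def2-TZVP.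

How often such an estimate holds was counted on some computed cases of the class; for further cases it may hold less often.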